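What do the drawings alone establish? The first partner, `C[N:4]=[O:7]`, is small: N4 carries one methyl group and is doubly bonded to O7. The second, `[H]/N=[C:6](\C)[O:5]C`, has C6 at its middle. C6 bears a methyl group, a double bond to a nitrogen that carries one hydrogen, and a single bond to O5, which in turn carries a methyl group. In the product, `[H]/N=[C:6](\C)[O:7][N:4](C)[O:5]C`, the methoxy oxygen O5 sits on N4, and O7 sits on C6.

So the list of changes can be read off. O5-N4 forms. C6-O7 forms. C6-O5 breaks. N4-O7, drawn double in the reactant, drops to a single bond. The four reacting atoms N4, O7, C6 and O5 make up a ring of four atoms at the transition state. In effect the nitrogen-oxygen unit is inserted between C6 and its methoxy group.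

That much is bookkeeping, and it leaves the real questions open. Do the bonds change in one stage or in several? Where on the path does the transition state lie? At that point, which of the two bonds at C6 has come further? And how high is the climb?

Two conventions have to be fixed before any number can mean something. For the energies, the level is B3LYP-D3(BJ)/def2-SVP in the gas phase and the energies are given in electronic energy, unless something else is named; a barrier is counted from the complex of the two partners. For the bonds, the bond orders are of Wiberg's kind, in the IAO basis.

Now to the reactant end of the path. What has to be known there is how long the old bond at C6 is and how wide the two gaps are across the ring. The calculation finds that at 2% of the stretch of the path in which the bonds change the electronic energy at B3LYP-D3(BJ)/def2-SVP in the gas phase is 22.6 kcal/mol above the complex of the two partners, with O5-N4 at 2.17 Å (bond order 0.07), C6-O7 at 2.28 Å (0.03), C6-O5 at 1.41 Å (0.98).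

The next thing to ask is how the changes are spread over the path. According to the computed bond orders, along the path the bonds change in one stage. Each bond can also be given its own mark: C6-O5 is half changed at 41% of the stretch of the path in which the bonds change, O5-N4 is half changed at 46% of that stretch, and C6-O7 is half changed at 55% of that stretch.

Where is the top? On the computed path, the transition state comes at 48% of that stretch, and judged by how far the bond changes have come, the transition state is central. For the two bonds at C6, at the transition state, C6-O7 is less advanced than C6-O5.

Beyond the top, the atoms to look at are again O5 and O7: how long are the bonds that now hold them, and how wide is the gap from C6 to O5? In the calculation, at 77% of the stretch of the path in which the bonds change the electronic energy at B3LYP-D3(BJ)/def2-SVP in the gas phase is 43.1 kcal/mol above the complex of the two partners, with O5-N4 at 1.58 Å (bond order 0.86), C6-O7 at 1.53 Å (0.82), C6-O5 at 2.09 Å (0.12).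

That leaves the height of the climb. The path itself has a 68.7 kcal/mol barrier in electronic energy above the complex of the two partners at B3LYP-D3(BJ)/def2-SVP in the gas phase. Does a second method on the same geometries tell of a climb of like size? It yields a 74.1 kcal/mol barrier in electronic energy above the complex of the two partners at ωB97M-V/def2-TZVP//B3LYP-D3(BJ)/def2-SVP in the gas phase.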